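I begin with what the forecaster had: the drawn reaction, the bonds that change, the level, the medium and what was asked. It had no number from the calculation. I start from the same drawing: `O=[S@:4]1[CH2:8][C:3](c2ccc(Br)cc2)=[CH:6][CH2:2][O:9]1>>O=[S:4]=[O:9].Brc1ccc([C:3](=[CH2:8])[CH:6]=[CH2:2])cc1`

The step drawn here, read from left to right, is a retro-hetero-Diels-Alder loss of sulfur dioxide from a sultine to a diene.

I read the left side atom by atom. S4, C8, C3, C6, C2 and O9 make a ring of six atoms. S4 carries a further oxygen outside the ring, and C3 carries the bromophenyl group. C3 and C6 share the double bond of the ring. Two bonds break: C8-S4 and C2-O9. C8-C3 and C6-C2 each rise to a double bond. C3-C6 drops to a single bond, and O9-S4 rises to a double bond.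

Now the forecast, step by step. The forecaster reasoned that the carbon-sulfur bond would be the longer and weaker of the two breaking bonds. The forecaster mistakenly thought that conjugation through C3 into the aryl ring should help C8 as it left sulfur, though a charge or radical at C8 cannot spread into a group on the middle carbon of its allyl unit. It expected only ordinary allylic help at C2, again mistakenly, since C2 is the cinnamyl position, from which a charge or radical can spread into the aryl ring. On the forecaster's premises, C8-S4 should stretch the more at the transition state, and C2-O9 should stretch the less. The forecaster also reasoned that release of a stable small fragment would make the step favourable in free energy. It expected that to keep the barrier in check. The transition state should then be central, roughly midway in structure.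

I go to the saddle point. The calculation locates one with a single imaginary frequency of 361i cm-1, and the path has a single stage.

I take the carbon-sulfur bond now. The optimised structures have C8-S4 measuring 1.85 Å at the reactant end of the path and C8-S4 measuring 2.21 Å at the transition state. The forecast of 2.55 Å for C8-S4 was 0.34 Å too long.

On to the carbon-oxygen bond. Here the path goes from C2-O9 measuring 1.43 Å at the reactant end of the path to C2-O9 measuring 2.01 Å at the transition state. The forecast of 2.05 Å for C2-O9 was 0.04 Å too long, which counts as a hit. The guess that C8-S4 would stretch the more does not hold: C2-O9 has stretched further.

How far have the bonds come? By bond order is meant the Wiberg bond order in the IAO basis, by charge the IAO charge, at B3LYP-D3(BJ)/def2-SVP. The saddle point has C8-S4 with a bond order of 0.45 at the transition state and C2-O9 with a bond order of 0.37. In the carbon frame I find C8-C3 with a bond order of 1.31, C6-C2 with a bond order of 1.46 and C3-C6 with a bond order of 1.39. The ring sulfur-oxygen link has O9-S4 with a bond order of 1.11.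

I check the ring oxygen as well. The path starts with O9 with a charge of -0.56 e at the reactant end of the path and reaches O9 with a charge of -0.70 e at the transition state.

What does the motion across the saddle look like? C8-S4 makes up 23% of the stretching of the two breaking bonds in the imaginary mode, and C2-O9 makes up 77% of the stretching of the two breaking bonds in the imaginary mode.

Now the progress of each breaking bond. C8-S4 has covered 52% of the way to its product bond order at the transition state, and C2-O9 has covered 63% of the way to its product bond order. The two breaking bonds have made 57% of their change in bond order on average, with a synchronicity of 0.90 at the transition state. The blind forecast that the transition state would be central holds: this is a central transition state.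

Energy is my final question. Unless something else is named, an energy here is a free energy (harmonic, 1 atm) at ωB97M-V/def2-TZVP on geometries from B3LYP-D3(BJ)/def2-SVP in the gas phase, and a barrier is counted from the reactant at its lowest located minimum. For the whole step the calculation gives a -6.1 kcal/mol reaction energy in free energy (harmonic, 1 atm) between the separate, relaxed molecules of the two sides at ωB97M-V/def2-TZVP//B3LYP-D3(BJ)/def2-SVP in the gas phase.

Does a continuum medium move the climb? Going from the gas phase to the SMD (solvation model based on density) continuum model of acetonitrile at B3LYP-D3(BJ)/def2-SVP, in electronic energy, moves the barrier, counted from the reactant at its lowest located minimum, by 0.1 kcal/mol, which counts as about the same. Likewise, going from the gas phase to the SMD (solvation model based on density) continuum model of toluene at B3LYP-D3(BJ)/def2-SVP, in electronic energy, moves the barrier, counted from the reactant at its lowest located minimum, by 0.4 kcal/mol, which counts as about the same.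

The height of the barrier is what I need now. With the saddle point and the minima on both sides kept as optimised at B3LYP-D3(BJ)/def2-SVP, the barrier in free energy (harmonic, 1 atm) above the reactant at its lowest located minimum in the gas phase comes to 17.4 kcal/mol at B3LYP-D3(BJ)/def2-SVP, 17.9 kcal/mol at B3LYP/6-31G(d), 12.6 kcal/mol at B3LYP-D3(BJ)/def2-TZVP, 18.7 kcal/mol at PBE0-D3(BJ)/def2-TZVP and 21.7 kcal/mol at ωB97M-V/def2-TZVP. The blind forecast of 23.0 kcal/mol for the barrier in free energy (harmonic, 1 atm) above the reactant at its lowest located minimum at ωB97M-V/def2-TZVP//B3LYP-D3(BJ)/def2-SVP in the gas phase was 1.3 kcal/mol too high, which counts as a hit.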